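Which bonds does the step `C[C@@:5]1(c2ccc([N+](=O)[O-])cc2)[CH:7]=[CH:3][O:1]1>>C/[C:5](c1ccc([N+](=O)[O-])cc1)=[CH:7]/[CH:3]=[O:1]` change, and between which labelled atoms? On the left, `C[C@@:5]1(c2ccc([N+](=O)[O-])cc2)[CH:7]=[CH:3][O:1]1` carries a methyl group and a para-nitrophenyl group on C5, which is also bonded to O1 and C7, while C3 and C7 each bear one hydrogen. The step drawn here, read from left to right, is a four-electron ring opening of a 2H-oxete. The reactant holds a four-membered ring of one oxygen and three carbons. O1 is bonded to C3 as well as to C5, and C3-C7 is drawn as the double bond of that ring. C5 is the saturated ring carbon, drawn as a stereocentre with a defined configuration. On the right stands `C/[C:5](=[CH:7]/[CH:3]=[O:1])c1ccc([N+](=O)[O-])cc1`, an aldehyde with C3 as its carbonyl carbon and an open chain from C3 through C7 to C5. One bond breaks, O1-C5, and no bond forms between atoms that were apart. O1-C3 rises to a double bond, the carbonyl group of the aldehyde. C7-C5 rises to a double bond. C3-C7 drops to a single bond. The methyl group and the para-nitrophenyl group now sit on a doubly bonded carbon, C5, drawn with the methyl group trans to C3 across C7-C5. O1 ends as a terminal oxygen bonded to C3 alone. Reaction energies are differences between the reactant and the product, each at its lowest located minimum; the geometries come from B3LYP-D3(BJ)/def2-SVP and stay the same at both levels; electronic energies in the gas phase are used throughout. This step's reaction energy reads -27.2 kcal/mol at B3LYP-D3(BJ)/def2-SVP and -29.5 kcal/mol at B3LYP-D3(BJ)/def2-TZVP: the reaction energy shifts by -2.3 kcal/mol. Over 319 counted steps of this class, the shift has a median of -0.9 kcal/mol, eight of ten from -1.8 kcal/mol to -0.1 kcal/mol; this step, one of those counted, lies under that span. Given a further step of the class, the estimate of the reaction energy at B3LYP-D3(BJ)/def2-TZVP is the value at B3LYP-D3(BJ)/def2-SVP less 0.9 kcal/mol, give or take 0.9 kcal/mol (how far the span above reaches from its median); the margin tells how well the one level can stand in for the other in this class, not how accurate either is. On this step: -27.2 kcal/mol less 0.9 kcal/mol gives -28.1 kcal/mol; the value computed at B3LYP-D3(BJ)/def2-TZVP is -29.5 kcal/mol, 1.4 kcal/mol away, outside the margin.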